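Two bonds change in `C[S:7]C.C[CH2:3][N+:8](C)(C)C>>C[S+:7](C)[CH2:3]C.C[N:8](C)C`: S7-C3 forms and C3-N8 breaks. The step drawn here, read from left to right, is a bimolecular transfer of an alkyl group from an onium salt to a sulfide.

In the drawn structures, S7 carries two methyl groups and no formal charge at the start, while N8 carries an ethyl group, three methyl groups and the positive charge. C3 is the methylene end of that ethyl group, and the methyl carbon of the group stays attached to C3 throughout. At the end of the step the positive charge stands on S7, which then bears two methyl groups and the ethyl group, and N8 is the neutral nitrogen of `CN(C)C`, with three methyl groups.

Four questions are open. How high does the saddle point of this step stand above `CSC` and `CC[N+](C)(C)C`? How does that height vary from one level of theory to the next, on unchanged geometries? What part of it belongs to the medium around the molecules? And where does the step end in energy, once `CC[S+](C)C` and `CN(C)C` are reached?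

The word barrier covers several numbers for one and the same saddle point, each correct in its own setting, and so the setting comes first. Here the level is ωB97M-V/def2-TZVP//B3LYP-D3(BJ)/ma-def2-SVP (with p functions on hydrogen) in a conductor-like polarizable continuum model of acetonitrile and the energies are given in electronic energy, unless something else is named; a barrier is counted from the separated molecules; the geometries were optimised in that medium too. For the step as drawn, the calculation gives a barrier of 35.8 kcal/mol in electronic energy above the separated molecules at ωB97M-V/def2-TZVP//B3LYP-D3(BJ)/ma-def2-SVP (with p functions on hydrogen) in a conductor-like polarizable continuum model of acetonitrile.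

Now the levels of theory, set side by side. The barrier in electronic energy above the separated molecules in a conductor-like polarizable continuum model of acetonitrile, always with the saddle point and the minima on both sides as optimised at B3LYP-D3(BJ)/ma-def2-SVP (with p functions on hydrogen), comes to 30.5 kcal/mol at B3LYP-D3(BJ)/ma-def2-SVP (with p functions on hydrogen), 29.2 kcal/mol at B3LYP-D3(BJ)/def2-TZVP, 31.9 kcal/mol at PBE0-D3(BJ)/def2-TZVP, 36.2 kcal/mol at ωB97X-D/def2-TZVP and 35.8 kcal/mol at ωB97M-V/def2-TZVP.

Then the medium. In the calculation, going from the gas phase to a conductor-like polarizable continuum model of acetonitrile at B3LYP-D3(BJ)/ma-def2-SVP (with p functions on hydrogen), both on the geometries optimised in a conductor-like polarizable continuum model of acetonitrile, in electronic energy, raises the barrier, counted from the separated molecules, by 9.5 kcal/mol. For a second medium, going from the gas phase to a conductor-like polarizable continuum model of dichloromethane at B3LYP-D3(BJ)/ma-def2-SVP (with p functions on hydrogen), both on the geometries optimised in a conductor-like polarizable continuum model of acetonitrile, in electronic energy, raises the barrier, counted from the separated molecules, by 8.7 kcal/mol. For a third, going from the gas phase to a conductor-like polarizable continuum model of water at B3LYP-D3(BJ)/ma-def2-SVP (with p functions on hydrogen), both on the geometries optimised in a conductor-like polarizable continuum model of acetonitrile, in electronic energy, raises the barrier, counted from the separated molecules, by 9.7 kcal/mol.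

The remaining question concerns the end of the path. The step has a reaction energy in electronic energy between the minima at the two ends of the path at B3LYP-D3(BJ)/ma-def2-SVP (with p functions on hydrogen) in a conductor-like polarizable continuum model of acetonitrile that comes to 20.1 kcal/mol. The path shows a reaction energy in electronic energy between the minima at the two ends of the path at ωB97M-V/def2-TZVP//B3LYP-D3(BJ)/ma-def2-SVP (with p functions on hydrogen) in a conductor-like polarizable continuum model of acetonitrile that comes to 18.0 kcal/mol.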